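`CC(C)C[C:8]1=[C:1](C#N)[C@@H:6]2O[C@H:9]1[CH:2]=[CH:7]2`

Trust only the drawing at first: the reactant carries a cyano group on C1 and an isobutyl group on C8, while C6 and C9, the carbons next to them, share a bridging oxygen. The whole step as drawn is `CC(C)C[C:8]1=[C:1](C#N)[C@@H:6]2O[C@H:9]1[CH:2]=[CH:7]2>>CC(C)C[C:8]#[C:1]C#N.o1[cH:6][cH:7][cH:2][cH:9]1`.

As drawn, from left to right, this step is a retro-Diels-Alder loss of an alkyne from a 7-oxanorbornadiene to a furan.

Two bonds break, C6-C1 and C9-C8. C8-C1 is drawn double in the reactant and triple in the alkyne. In the furan as drawn, C6-C7 and C2-C9 rise to a double bond, and C7-C2 drops to a single bond. Each of C6 and C9 keeps the oxygen.

What would one expect from these structures alone? The forecaster reasoned that both bonds would go in one stage, through a single transition state with no intermediate. It reasoned that the cyano group on C1 should spread out whatever develops at that carbon as C6-C1 stretches. The forecaster expected C6-C1 to change before C9-C8, and it thought that C9-C8 would follow at once on the same slope. The forecaster argued that regaining the furan ring should put the products well below the reactant, and it concluded that the transition state would be early. It judged that adducts of furan would be weakly bound, and it expected the cyano group on the alkyne to keep the barrier down.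

All of that needs testing, and the terms come first: what follows is electronic energy at B3LYP-D3(BJ)/def2-SVP in the gas phase wherever nothing else is named, with each barrier counted from the minimum at the reactant end of the path. By bond order is meant the Wiberg bond order in the IAO basis, by charge the IAO charge.

How do C6-C1 and C9-C8 stand near the start of the stretch? At 2% of the stretch of the path in which the bonds change the electronic energy at B3LYP-D3(BJ)/def2-SVP in the gas phase is 8.2 kcal/mol above the minimum at the reactant end of the path, with C6-C1 at 1.70 Å (bond order 0.85), C9-C8 at 1.60 Å (0.92).

Where, then, does the transition state lie? The transition state comes at 48% of the stretch of the path in which the bonds change. The blind forecast that the transition state would be early does not hold: judged by how far the bond changes have come at the transition state, 59% on average (under 40% early, over 60% late), the transition state is central; the per cent of the stretch says where it lies on the way, which is another measure.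

Do C6-C1 and C9-C8 change together or one after the other? The blind forecast that C6-C1 would change before C9-C8 along the path has the numbers leaning in its favour: they put C6-C1 ahead, though not by enough on every measure for a firm call. C6-C1 is half changed at 35% of the stretch of the path in which the bonds change; C9-C8 is half changed at 48% of that stretch.

And how many stages does the path have? The blind forecast that the path would run in one stage holds: the path runs in one stage.

How high is the climb? The calculation gives a barrier in electronic energy above the minimum at the reactant end of the path at ωB97M-V/def2-TZVP//B3LYP-D3(BJ)/def2-SVP in the gas phase that comes to 38.7 kcal/mol. Beside it stands a barrier in electronic energy above the minimum at the reactant end of the path at B3LYP-D3(BJ)/def2-SVP in the gas phase that comes to 31.1 kcal/mol. The blind forecast of 30.0 kcal/mol for the barrier in electronic energy above the minimum at the reactant end of the path at B3LYP-D3(BJ)/def2-SVP in the gas phase lies 1.1 kcal/mol under the calculated value and counts as a hit.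

Take C6-C1 and C9-C8 once more: how long are they at the next point? At 50% of the stretch of the path in which the bonds change the electronic energy at B3LYP-D3(BJ)/def2-SVP in the gas phase is 31.1 kcal/mol above the minimum at the reactant end of the path, with C6-C1 at 2.32 Å (bond order 0.28), C9-C8 at 2.02 Å (0.45).

At 50% of that stretch the path is not yet at its end: the energy there lies 24.8 kcal/mol above the minimum at the product end of the path. The calculation finds a 6.3 kcal/mol reaction energy in electronic energy between the minima at the two ends of the path at B3LYP-D3(BJ)/def2-SVP in the gas phase. The blind forecast that the products would lie well below the reactant does not hold in electronic energy at this level: they lie above it.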